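Start with what you can see on the atoms that will react in `C/[C:6](CC#N)=[S+:3]\[O-:5].COC(=O)[CH:1]=[CH2:2]>>COC(=O)[C@@H:1]1[O:5][S:3][C@:6](C)(CC#N)[CH2:2]1`. Which groups sit there? On the left, C6 carries a methyl group and a cyanomethyl group and is double-bonded to S3, which bears O5. On the acrylate, C1 carries the ester group and C2 is a bare methylene end. In the product C6 is bonded to C2 and O5 to C1, so a ring of five atoms closes.

The step drawn here, read from left to right, is a 1,3-dipolar cycloaddition of a sulfine (a thiocarbonyl oxide) to an alkene.

What should the climb be? The forecaster pictured a dipole with a quite nucleophilic carbon end and a weakly nucleophilic oxygen end. It judged the sulfine somewhat stabilised. It argued that the carbon-carbon bond should run ahead of the carbon-oxygen bond. It expected the cyano-bearing group to withdraw slightly from C6. It also expected the quaternary centre at C6 to cost some energy.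

And the overall energy? The forecaster reasoned that turning two pi bonds into two sigma bonds should release a lot of energy. It expected the weak sulfur-oxygen bond in the ring and the sulfine's lost delocalisation to take some of that back. It concluded that the step should run clearly downhill but not enormously so.

Now to the saddle point. Unless something else is named, an energy here is an electronic energy at ωB97M-V/def2-TZVP on geometries from B3LYP-D3(BJ)/def2-SVP in the gas phase, and a barrier is counted from the separated molecules. The calculation gives a barrier of 18.6 kcal/mol in electronic energy above the separated molecules at ωB97M-V/def2-TZVP//B3LYP-D3(BJ)/def2-SVP in the gas phase. The blind forecast of 16.0 kcal/mol for the barrier in electronic energy above the separated molecules at ωB97M-V/def2-TZVP//B3LYP-D3(BJ)/def2-SVP in the gas phase was 2.6 kcal/mol too low.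

What happens when you change the kind of energy? Zero-point energy comes first, with a barrier of 20.1 kcal/mol in electronic energy with zero-point energy above the separated molecules at ωB97M-V/def2-TZVP//B3LYP-D3(BJ)/def2-SVP in the gas phase. Next comes a barrier of 19.4 kcal/mol in enthalpy above the separated molecules at ωB97M-V/def2-TZVP//B3LYP-D3(BJ)/def2-SVP in the gas phase. For free energy you have a barrier of 33.9 kcal/mol in free energy (harmonic, 1 atm) above the separated molecules at ωB97M-V/def2-TZVP//B3LYP-D3(BJ)/def2-SVP in the gas phase.

What does the treatment of low modes after Grimme do? It gives each vibration an entropy between that of a harmonic oscillator and that of a free rotor, the softer vibrations lying closer to the rotor. With it you get a barrier of 34.4 kcal/mol in free energy (low modes after Grimme, 1 atm) above the separated molecules at ωB97M-V/def2-TZVP//B3LYP-D3(BJ)/def2-SVP in the gas phase.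

Now change the standard state. You then have a barrier of 32.0 kcal/mol in free energy (harmonic, 1 M) above the separated molecules at ωB97M-V/def2-TZVP//B3LYP-D3(BJ)/def2-SVP in the gas phase. Beside it stands a barrier of 32.5 kcal/mol in free energy (low modes after Grimme, 1 M) above the separated molecules at ωB97M-V/def2-TZVP//B3LYP-D3(BJ)/def2-SVP in the gas phase.

And the method? Keeping the structures of the saddle point and of the minima on both sides as B3LYP-D3(BJ)/def2-SVP gave them, the barrier in electronic energy above the separated molecules in the gas phase is 7.8 kcal/mol at B3LYP-D3(BJ)/def2-SVP, 16.2 kcal/mol at B3LYP-D3(BJ)/def2-TZVP, 13.3 kcal/mol at ωB97X-D/def2-SVP, 21.7 kcal/mol at ωB97X-D/def2-TZVP and 18.6 kcal/mol at ωB97M-V/def2-TZVP. Change the basis set alone, and going from B3LYP-D3(BJ)/def2-SVP to B3LYP-D3(BJ)/def2-TZVP//B3LYP-D3(BJ)/def2-SVP, in electronic energy in the gas phase, raises the barrier, counted from the separated molecules, by 8.4 kcal/mol. Change the functional alone, and going from B3LYP-D3(BJ)/def2-SVP to ωB97X-D/def2-SVP//B3LYP-D3(BJ)/def2-SVP, in electronic energy in the gas phase, raises the barrier, counted from the separated molecules, by 5.5 kcal/mol. Change both, and going from B3LYP-D3(BJ)/def2-SVP to ωB97X-D/def2-TZVP//B3LYP-D3(BJ)/def2-SVP, in electronic energy in the gas phase, raises the barrier, counted from the separated molecules, by 13.9 kcal/mol.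

Where does the step lead? The path has a reaction energy in electronic energy between the minima at the two ends of the path at ωB97M-V/def2-TZVP//B3LYP-D3(BJ)/def2-SVP in the gas phase that comes to -26.0 kcal/mol. It also has a reaction energy in electronic energy between the minima at the two ends of the path at B3LYP-D3(BJ)/def2-SVP in the gas phase that comes to -28.9 kcal/mol. The step shows a reaction energy in electronic energy between the separate, relaxed molecules of the two sides at ωB97M-V/def2-TZVP//B3LYP-D3(BJ)/def2-SVP in the gas phase that comes to -33.2 kcal/mol. The blind forecast of -24.0 kcal/mol for the reaction energy in electronic energy between the separate, relaxed molecules of the two sides at ωB97M-V/def2-TZVP//B3LYP-D3(BJ)/def2-SVP in the gas phase was 9.2 kcal/mol too high.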